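Bonds to make and break, by label, from `COC(OC)[C:5](=[C:7]=[O:10])[C:9](C)=[O:6].CO[C:3]#[CH:1]>>COC(OC)[c:5]1[c:7](=[O:10])[c:3](OC)[cH:1][o:6][c:9]1C`: O6-C1 and C7-C3 are the new ones, and every other change is a change of order between atoms already joined. The step drawn here, read from left to right, is a [4+2] cycloaddition of an alpha-oxoketene with an alkyne to a 4H-pyran-4-one.

Sorting out the partners for my own notes. One is the alpha-oxoketene `COC(OC)[C:5](=[C:7]=[O:10])[C:9](C)=[O:6]`. Its ketene unit runs from C5 through C7 to O10, with double bonds on both sides of C7. C5 also has a single bond to C9, the carbonyl carbon of an acetyl group: C9 carries a methyl group and a double bond to O6. The third substituent on C5 is a dimethoxymethyl group, a carbon with one hydrogen and two methoxy groups, so C5 itself has no hydrogen. The stretch that reacts in this partner is O6, C9, C5, C7, four atoms in a chain.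

The other partner is the alkyne `[CH:1]#[C:3]OC`. C3 and C1 share the triple bond. C3 carries a methoxy group through its oxygen, and C1 is the terminal carbon with one hydrogen.

Now the connections. O6 joins C1, the hydrogen-bearing end of the alkyne, and C7 joins C3, the methoxy-bearing end. Every atom of both partners ends up in `CO[c:3]1[cH:1][o:6][c:9](C)[c:5](C(OC)OC)[c:7]1=[O:10]`, whose six-membered ring reads O6, C1, C3, C7, C5, C9 and back to O6 as drawn. Four ring atoms come from the alpha-oxoketene and two from the alkyne.

Going round the ring for the order changes: C5-C7 drops to a single bond, O6-C9 drops to a single bond, C9-C5 rises to a double bond, and C1-C3 goes from triple to double. O10 stays on C7 as the ring's carbonyl oxygen.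

Substituents in the product, as drawn: C1 keeps its hydrogen and sits next to the ring oxygen O6. C3 keeps the methoxy group and sits next to the carbonyl carbon C7. C5 keeps the dimethoxymethyl group between C7 and C9. C9 keeps the methyl group and is bonded to O6. Both of those groups come through with their own atoms intact.

How far a bond has come means the share that it has made of its change in Wiberg bond order between the path's two ends; energies are electronic, at B3LYP-D3(BJ)/def2-SVP, in the gas phase, counted from the complex of the two partners. 28.1 kcal/mol up to the saddle point, -53.2 kcal/mol from end to end of the path. The saddle point has O6-C1 at 2.15 Å (bond order 0.22) and C7-C3 at 2.08 Å (bond order 0.32). On the mean the two forming bonds have come 27% of their way at the saddle point; the 244 steps of its class computed alike show a median of 24%, eight of ten between 15% and 27%: this step lies at the upper edge of that span, within a point of its end. Cut in two at their median reaction energy, -58.4 kcal/mol, these steps part so: the more downhill half has its saddle points at a median of 23%, the other half at 25%: in this class the bonds have come less far at the saddle points of the more downhill steps; this step is of the less downhill half. Three classes, computed alike and ordered by their median reaction energies, each with that median and, behind it, the median of how far the bonds have come at its saddle points: this step's own class, 244 steps: -58.4 kcal/mol, 24%; 337 steps of the kind a retro-Diels-Alder loss of dinitrogen from a 3,6-dihydropyridazine to a diene: -31.5 kcal/mol, 39%; 138 steps of the kind a [1,5]-sigmatropic shift of an acyl group around a cyclopentadiene ring: -1.4 kcal/mol, 50%. In 0 of every 100 steps of this step's class the bond that stands in O6-C1's place is further along at the saddle point than the one in C7-C3's, in 67 the other way round; in 33 the two are level or no call can be made; for this step no call can be made. On a next step of this step's class allow for 9 points to either side of the class's median: eight of ten or more of its steps lie within that; less far the more downhill that next step is.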